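What the forecaster had before it was limited: the two drawn molecules, the product, the list of bonds that change, and the method to be used. It had no geometry, no orbital energy, no charge and no energy of any kind. The case is the union of two unsaturated molecules into a four-membered ring ketone fused to an oxygen-containing six-membered ring, written as `CS[CH:5]=[C:7]=O.C1CO[CH:8]=[CH:2]C1>>CS[C@@H:5]1[C:7](=O)[C@H:8]2OCCC[C@@H:2]12`. For the naming used below, partner A is `CS[CH:5]=[C:7]=O`, which bears C5 and C7, and partner B is `[CH:2]1=[CH:8]OCCC1`, which bears C2 and C8. In partner A a methylthio group stands on C5, and C7 bears the carbonyl oxygen. In partner B the ring oxygen is attached to C8, and C2 is the other end of the double bond. The bonds C5-C2 and C7-C8 form, and they complete the four-membered ring.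

The forecaster reasoned that C2 is the nucleophilic end of partner B and that C8 could carry positive charge with the help of its ring oxygen. It thought that joining C2 to C5 instead of to C7 is the less natural orientation for partner A, so that the barrier should stand above that of the other pairing. The forecaster argued that C5-C2 should nevertheless be the stronger contact at the saddle point. In the forecaster's view, bonding at that position would push electron density onto partner A, where the carbonyl oxygen and the sulfur could accommodate it. C7-C8 was expected to remain long while C5-C2 would already be at the length of a partial bond. The forecaster thought that substitution at both reacting double bonds would add further to the cost. The forecaster judged that the long forming bonds would point to an early saddle point, but that substantial charge separation should make it central.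

The geometry comes first. The optimised saddle point, characterised by a single imaginary frequency of 273i cm-1, has C5-C2 measuring 2.72 Å at the transition state. The forecast of 2.05 Å for C5-C2 came out 0.67 Å too short. The other ring-closing contact appears in the same structure as C7-C8 measuring 1.76 Å. For this second distance, the forecast of 2.70 Å for C7-C8 came out 0.94 Å too long. At the far end of the path the ring is closed, with C5-C2 measuring 1.56 Å at the product end of the path and C7-C8 measuring 1.55 Å.

How much bonding these distances carry needs a definition: charges are IAO charges and bond orders are Wiberg bond orders in the IAO basis, at B3LYP-D3(BJ)/def2-SVP. By that definition, the bond order of C7-C8 at the transition state, 0.57, is larger than that of C5-C2, 0.18. The motion across the saddle point is divided in the same sense, in that C7-C8 makes up 95% of the stretching of the two forming bonds in the imaginary mode. Charge moves between the two molecules as well: partner A has taken up 0.21 e of charge at the transition state. The frontier orbitals of the separate molecules can be set beside this transfer, where the gap from the HOMO of partner B to the LUMO of partner A at B3LYP-D3(BJ)/def2-SVP, 4.5 eV, is smaller than the gap from the HOMO of partner A to the LUMO of partner B at B3LYP-D3(BJ)/def2-SVP, 7.3 eV. The path itself has a simple form, as the path runs in one stage.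

The energies need their convention stated before any value is quoted: the level is ωB97M-V/def2-TZVP//B3LYP-D3(BJ)/def2-SVP in the gas phase and the energies are given in electronic energy, unless something else is named; a barrier is counted from the complex of the two partners. The ring closure releases energy, the calculation giving a -15.8 kcal/mol reaction energy in electronic energy between the minima at the two ends of the path at ωB97M-V/def2-TZVP//B3LYP-D3(BJ)/def2-SVP in the gas phase. The barrier was evaluated with several methods. Two of the other methods yield a 23.7 kcal/mol barrier in electronic energy above the complex of the two partners at PBE0-D3(BJ)/def2-TZVP//B3LYP-D3(BJ)/def2-SVP in the gas phase and a 26.1 kcal/mol barrier in electronic energy above the complex of the two partners at B3LYP-D3(BJ)/def2-SVP in the gas phase. The reference method of this discussion returns a 31.8 kcal/mol barrier in electronic energy above the complex of the two partners at ωB97M-V/def2-TZVP//B3LYP-D3(BJ)/def2-SVP in the gas phase. The blind forecast of 24.0 kcal/mol for the barrier in electronic energy above the complex of the two partners at ωB97M-V/def2-TZVP//B3LYP-D3(BJ)/def2-SVP in the gas phase came out 7.8 kcal/mol too low.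

There remains the position of the saddle point along the path, judged from the bond orders. Individually, C5-C2 has made 19% of its change in bond order at the transition state, and C7-C8 has made 63% of its change in bond order. Combined into one figure, on average the two forming bonds stand at 41% of their change in bond order. On the question of position, the blind forecast that the transition state would be central holds: the saddle point is central.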